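Groups first. In `[O:5]=[C:1]([c:3]1[cH:4]c(F)c(F)c(c1)F)[NH:2][c:7]1c(C)[nH]nc1C(=O)N` (molecule A), C1 carries a benzene ring through C3, with fluorines along its far edge, and N2 carries H2 plus C7 of a pyrazole. In `C[C@H]1Cc2c(c([c:12]([s:8]2)[NH:11][C:10](c2[n:14]cncc2)=[O:9])C#N)CC1` (molecule B), C10 carries a pyrimidine whose N14 sits beside the attachment carbon, and N11 carries H11 plus C12 of a thiophene, with S8 on one flank of C12 and a cyano-bearing carbon on the other. Each shows a turn about the bond from carbon to nitrogen of an N-aryl amide. Both axes join a carbonyl carbon bearing an aromatic ring to a nitrogen bearing a hydrogen and an aromatic carbon. The contrast at the axis lies in the rings: the acyl ring of molecule B puts a ring nitrogen within reach of H11, molecule A has only ring carbons in that spot, and on the nitrogen side it is pyrazole against thiophene. These molecules differ in more than the groups beside the axis. Molecule A has a methyl and a primary carboxamide on the pyrazole, one on each flank of C7, and molecule B has a fused six-membered carbon ring with a methyl on its stereocentre. Both geometries and energies stem from a neural network potential, OrbMol v2.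

Molecule A now. Which atom faces the carbonyl oxygen? The side of O5 of molecule A is held by C7 at the start and by H2 at the end. Follow the swing through the torsions. At the start the torsion O5-C1-N2-H2 of molecule A is about 160°, at the saddle point 56°, at the end about 20°. The dihedral angle O5-C1-N2-C7 of molecule A goes from about 5° at the start to -66° in the transition structure and to about -170° at the end. At the transition state C7 and H2 of molecule A straddle the carbonyl plane and lean toward O5. Next, the axis itself and the nitrogen. C1-N2 of molecule A goes from 1.36 Å at the start to 1.44 Å at the saddle point and to 1.37 Å at the end. The angle sum at N2 of molecule A moves from 355° through about 335° in the transition structure to 359°. The neighbouring bonds join in. A turn about C7-N2 of molecule A comes with the motion, and a turn about C1-C3 of molecule A comes with the motion. At the saddle point the departure from flat about C1-C3 of molecule A comes to about 5°; it is about 15° at the start and about 40° at the end. C1-C3 of molecule A goes from 1.50 Å at the start to 1.49 Å at the saddle point and to 1.50 Å at the end. The measure is gas-phase electronic energy, from the starting form. The path gives a climb of 16.1 kcal/mol to the saddle point for molecule A. A single starting conformer stands behind each barrier. Counted from the start, the final form of molecule A is 5.4 kcal/mol higher, and the profile lists 10.7 kcal/mol for the reverse step of molecule A. OrbMol v2 approximates ωB97M-V in def2-TZVPD.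

Molecule B gets the identical reading, with the pyrimidine nitrogen added to the watch list. At the start C12 of molecule B stands on the side of O9, and at the end H11 does. The torsion angle O9-C10-N11-H11 of molecule B goes from about 180° at the start to 112° at the saddle point and to about 5° at the end. The torsion O9-C10-N11-C12 of molecule B is about 0° at the start, -119° at the saddle and about -170° at the end. At the transition state both groups on N11 of molecule B lean away from O9, one on each face of the carbonyl plane. At the saddle point C10-N11 of molecule B comes to 1.44 Å; it is 1.36 Å at the start and 1.37 Å at the end. The total of the bond angles around N11 of molecule B goes from 360° at the start to about 340° at the transition state and to 360° at the end. C10-O9 of molecule B moves from 1.22 Å through 1.20 Å in the transition state to 1.21 Å. What happens between the amide hydrogen and the ring nitrogen? H11···N14 of molecule B moves from 2.2 Å through 2.8 Å at the saddle to 3.8 Å. The thiophene takes part too. A turn about C12-N11 of molecule B comes with the motion. The departure from flat about C12-N11 of molecule B goes from about 0° at the start to about 45° in the transition state and to about 60° at the end. Its profile has a saddle point 21.6 kcal/mol above the start for molecule B. The step of molecule B ends 10.3 kcal/mol above its start, and the profile lists a barrier of 11.3 kcal/mol for the way back of molecule B. Each molecule has a single computed saddle point here, and more may exist. Set the pair side by side. The barrier of molecule B is 5.5 kcal/mol higher than that of molecule A.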